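Start with the groups on the reacting atoms, and keep the drawing in view: `Fc1c(F)c(F)c([C:7]#[N+:9][CH2-:5])c(F)c1F.c1coc([C:2]#[N:6])n1>>Fc1c(F)c(F)c([C:7]2=[N:9][CH2:5][N:6]=[C:2]2c2ncco2)c(F)c1F`

On the left you have two molecules. In one, C7 carries a pentafluorophenyl ring, with a fluorine on each of the five other ring carbons, so the two ring carbons next to the point of attachment both bear fluorine. A triple bond joins C7 to N9. N9 bears a formal plus charge and is bonded to C5, the methylene end, which bears a formal minus charge. In the other molecule, C2 carries an oxazole ring, attached through the ring carbon that stands between the ring oxygen and the ring nitrogen. C2 and N6 make up the cyano group.

Now compare the right side. You will find C7 bonded to C2 and C5 bonded to N6. Two bonds form, C7-C2 and C5-N6, so a ring closes. C2-N6 drops to a double bond, and so does C7-N9. The new ring has five members, three carbons and two nitrogens, and the pentafluorophenyl and oxazole rings are drawn unchanged on it.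

The step drawn here, read from left to right, is a 1,3-dipolar cycloaddition of a nitrile ylide to a cyano group.

Three things stay open: where the transition state lies, how high the barrier is, and how far the two forming bonds have come at that point. Take them in turn as you walk along the path.

You need two conventions for this. Throughout, energies are given in electronic energy at B3LYP-D3(BJ)/def2-SVP in the gas phase and a barrier is counted from the complex of the two partners, unless something else is named. Also, the bond orders are of Wiberg's kind, in the IAO basis.

The path runs in one stage.

Put your finger on C7 and C2, and on C5 and N6.

At 3% of the stretch of the path in which the bonds change, the electronic energy at B3LYP-D3(BJ)/def2-SVP in the gas phase is 6.5 kcal/mol above the complex of the two partners, with C7-C2 at 2.63 Å (bond order 0.07), C5-N6 at 2.91 Å (0.05).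

Where does the transition state lie?

The transition state comes at 39% of the stretch of the path in which the bonds change.

How high is the barrier?

The calculation gives a barrier that comes to 9.4 kcal/mol in electronic energy above the complex of the two partners at B3LYP-D3(BJ)/def2-SVP in the gas phase. Right beside it stands a barrier that comes to 10.0 kcal/mol in electronic energy above the complex of the two partners at ωB97M-V/def2-TZVP//B3LYP-D3(BJ)/def2-SVP in the gas phase.

How far have the two forming bonds come at that point?

The two forming bonds have made 21% of their change in bond order at the transition state, on average: by that measure (under 40% early, over 60% late) it is early; where it lies on the way, in per cent of the stretch, is another measure.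

Now look again at C7 and C2, and at C5 and N6.

At 98% of the stretch of the path in which the bonds change, the electronic energy at B3LYP-D3(BJ)/def2-SVP in the gas phase is 44.1 kcal/mol below the complex of the two partners, with C7-C2 at 1.60 Å (bond order 0.96), C5-N6 at 1.54 Å (0.97).

The path goes on beyond the point at 98% of that stretch: the energy there is still 12.5 kcal/mol above the minimum at the product end of the path. The step comes out with a -56.6 kcal/mol reaction energy in electronic energy between the minima at the two ends of the path at B3LYP-D3(BJ)/def2-SVP in the gas phase.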